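`[CH3:8][OH:1].FC(F)[C:4](c1ccccn1)=[O:5]>>[CH2:8]=[O:1].FC(F)[C@@H:4](c1ccccn1)[OH:5]`

`[CH3:8][OH:1].COC(=O)c1ccc([C:4](C(F)F)=[O:5])cc1>>[CH2:8]=[O:1].COC(=O)c1ccc([C@H:4](C(F)F)[OH:5])cc1`

The two reactions shown share their class: either one, taken from left to right as drawn, is an uncatalysed transfer of two hydrogens from an alcohol to a carbonyl group.

The 2-pyridyl member and the 4-(methoxycarbonyl)phenyl member have these features in common: methanol stands on the left-hand side of each, formaldehyde on the right-hand side, and C4 carries a difluoromethyl group. Beside the methanol on the left-hand side stands a ketone, with C4 as its carbonyl carbon and O5 as its carbonyl oxygen. Beside the formaldehyde on the right-hand side stands a secondary alcohol, in which C4 is a stereocentre drawn with a defined configuration. Two bonds form in each reaction, H8-C4 and H1-O5. Two bonds break, H8-C8 and O1-H1. C8-O1 rises to a double bond, and C4-O5 drops to a single bond. The one group that is changed stands on C4 on both sides of each reaction, and C4 is an atom whose bonds change. In the 2-pyridyl member this group is a pyridine ring, bonded to C4 through the ring carbon next to the ring nitrogen, which places that nitrogen two bonds from C4. In the 4-(methoxycarbonyl)phenyl member it is a benzene ring, and the methoxycarbonyl group stands on the ring carbon opposite the one bonded to C4, with its carbonyl carbon five bonds from C4.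

Either member's reaction energy is a difference between the separate, relaxed molecules of the two sides: right-hand side less left-hand side; the structures of reactants and products were optimised once, at B3LYP-D3(BJ)/def2-SVP, and their harmonic frequencies come from that level too; which member has the lower, that is the more negative, reaction energy is said only for differences above 1.0 kcal/mol; what is compared throughout is the reaction energy at B3LYP-D3(BJ)/def2-SVP in the gas phase; in the zero-point-corrected energy each molecule's electronic energy is raised by the zero-point energy of its harmonic vibrations. In electronic energy the reaction energy of the 2-pyridyl member is -1.5 kcal/mol and that of the 4-(methoxycarbonyl)phenyl member 3.3 kcal/mol; the 2-pyridyl member's reaction energy is the lower of the two, by 4.8 kcal/mol. Taken in the zero-point-corrected energy, the reaction energy is -2.1 kcal/mol in the 2-pyridyl member's case and 2.7 kcal/mol in the 4-(methoxycarbonyl)phenyl member's: a difference of 4.8 kcal/mol, and the 2-pyridyl member lies lower. On paper, the 4-(methoxycarbonyl)phenyl member's reaction forwards and the 2-pyridyl member's backwards add up to an exchange, whose energy is the 4-(methoxycarbonyl)phenyl member's reaction energy less the 2-pyridyl member's. The step from electronic energy to the zero-point-corrected energy changes the reaction energy of the 2-pyridyl member by -0.6 kcal/mol and that of the 4-(methoxycarbonyl)phenyl member by -0.6 kcal/mol: the difference stays at +4.8 kcal/mol, the same to the tenth. For this class the count runs over 242 pairs, which draw on 215 reactions: signs aside, the median is 0.3 kcal/mol for a reaction energy's shift and 0.2 kcal/mol for a difference's change, and 0.4 kcal/mol bounds the change in eight pairs out of ten; of 153 pairs with a lower member in electronic energy, that member is still the lower in the zero-point-corrected energy in 145, the other one in none, and the call is too close in 8; that count includes this pair. Looking ahead to the next pair of this class, take the difference in the zero-point-corrected energy to be its value in electronic energy: within 0.4 kcal/mol of that value eight times out of ten; in 145 of the 153 ranked pairs the lower member stays the same; the 0.2 kcal/mol of a difference compares with 0.3 kcal/mol for a reaction energy on its own: larger, though not double; the counts compare one setting with the other and give no verdict on the harmonic treatment. The rule holds exactly here: the difference is the same to the tenth at both settings; in electronic energy as in the zero-point-corrected energy, the lower reaction energy belongs to the 2-pyridyl member.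

How often such an estimate holds was counted on some computed cases of the class; for further cases it may hold less often.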